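`CC(C)(C)/[CH:7]=[CH:9]/[CH2:4][N:8]=[N+:3]=[N-:2]`

Two azides differ in a single group: C7 carries tert-butyl in `CC(C)(C)/C=C/CN=[N+]=[N-]` and 4-methoxyphenyl in `COc1ccc(/C=C/CN=[N+]=[N-])cc1`. Nothing else in the two molecules differs. The step as drawn for the tert-butyl member is `CC(C)(C)/[CH:7]=[CH:9]/[CH2:4][N:8]=[N+:3]=[N-:2]>>CC(C)(C)[C@@H:7]([CH:9]=[CH2:4])[N:2]=[N+:3]=[N-:8]`. Reading the labels, N2-C7 forms and N8-C4 breaks, while C4-C9 rises to a double bond and C9-C7 drops to a single bond. The azide thus leaves C4 through N8 and arrives on C7 through N2, its former terminal nitrogen. The group that varies therefore stands directly on an atom that gains a bond, at the other end of the three-carbon unit from the atom that loses one. How high is the barrier with each group? How long is the new bond at each transition state? How far has the breaking bond come?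

Barriers are counted from the reactant at its lowest located minimum; unless something else is named they are given in electronic energy, in the gas phase, at ωB97M-V/def2-TZVP//B3LYP-D3(BJ)/def2-SVP. In the calculation, from the tert-butyl member to the 4-methoxyphenyl member the barrier in electronic energy above the reactant at its lowest located minimum at ωB97M-V/def2-TZVP//B3LYP-D3(BJ)/def2-SVP in the gas phase goes up by 1.3 kcal/mol, from 26.3 kcal/mol to 27.6 kcal/mol.

The transition states come next, beginning at the varied carbon. C7 carries the group, and the bond to look at there is N2-C7. The optimised structures have N2-C7 measuring 2.14 Å at the transition state of the tert-butyl member and N2-C7 measuring 2.17 Å at the transition state of the 4-methoxyphenyl member. By bond order is meant the Wiberg bond order in the IAO basis, at B3LYP-D3(BJ)/def2-SVP. How much of its change has this bond made? The share of its change in bond order that N2-C7 has made at the transition state of the tert-butyl member, 36%, and that at the transition state of the 4-methoxyphenyl member, 34%, are about the same.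

The question then moves to the other end of the unit, to N8-C4, the bond that breaks. How long is it at each saddle point? N8-C4 at the transition state of the tert-butyl member, 2.13 Å, is shorter than that bond at the transition state of the 4-methoxyphenyl member, 2.29 Å. How far has it gone in bond order? The share of its change in bond order that N8-C4 has made at the transition state of the tert-butyl member, 64%, is smaller than that at the transition state of the 4-methoxyphenyl member, 74%.

Within each member, the two bonds can be set against each other. For tert-butyl, N2-C7 at the transition state of the tert-butyl member, 2.14 Å, and N8-C4, 2.13 Å, are about the same, and at the transition state of the tert-butyl member, N2-C7 is less advanced than N8-C4. The 4-methoxyphenyl member has its own pair of facts: N8-C4 at the transition state of the 4-methoxyphenyl member, 2.29 Å, is longer than N2-C7, 2.17 Å, and at the transition state of the 4-methoxyphenyl member, N2-C7 is less advanced than N8-C4. Along the path as a whole, the transition state is central in both members.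

The step ends with the azide on C7 and a double bond between C4 and C9. At the end of the step, the calculation finds that the reaction energy in electronic energy between the separate, relaxed molecules of the two sides at ωB97M-V/def2-TZVP//B3LYP-D3(BJ)/def2-SVP in the gas phase for the 4-methoxyphenyl member, 2.6 kcal/mol, is higher than that for the tert-butyl member, -0.3 kcal/mol. The barrier has a second value for each member. The barrier in electronic energy above the reactant at its lowest located minimum at B3LYP-D3(BJ)/def2-SVP in the gas phase for the 4-methoxyphenyl member, 24.6 kcal/mol, is higher than that for the tert-butyl member, 23.5 kcal/mol. Does the N8-C4 distance at the transition state go along with the barrier here?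

In this pair the lower barrier in electronic energy above the reactant at its lowest located minimum at ωB97M-V/def2-TZVP//B3LYP-D3(BJ)/def2-SVP in the gas phase goes with the shorter N8-C4 distance at the transition state.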